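`CCS[B:6](SCC)[CH2:3][C:7](C)=[O:5]`

A: On the left, B6 carries two ethylthio groups and the methylene carbon C3. C3 is joined to C7, and C7 bears a methyl group and the carbonyl oxygen O5. The step as drawn is `CCS[B:6](SCC)[CH2:3][C:7](C)=[O:5]>>CCS[B:6](SCC)[O:5][C:7](C)=[CH2:3]`.

B: Which bonds change?

A: B6-O5 forms and B6-C3 breaks. C3-C7 rises to a double bond, and C7-O5 drops to a single bond.

The step drawn here, read from left to right, is a 1,3-shift of boron from carbon to oxygen in an alpha-boryl ketone.

B: Before any energy, what would one guess from the structures alone?

A: The forecaster reasoned that the two alkylthio groups would donate to boron only weakly. It expected B6 to stay quite Lewis acidic and eager to coordinate O5. That should lower the barrier. The forecaster reasoned that the new boron-oxygen bond would be far stronger than the boron-carbon bond lost. That gain should outweigh trading a carbonyl double bond for an alkene double bond, so the reaction should run clearly downhill.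

B: Then let us have the climb itself. How is it counted?

A: The level is ωB97M-V/def2-TZVP//B3LYP-D3(BJ)/def2-SVP in the gas phase and the energies are given in electronic energy, unless something else is named; a barrier is counted from the reactant at its lowest located minimum. The calculation arrives at a barrier in electronic energy above the reactant at its lowest located minimum at ωB97M-V/def2-TZVP//B3LYP-D3(BJ)/def2-SVP in the gas phase that comes to 22.5 kcal/mol. The blind forecast of 14.0 kcal/mol for the barrier in electronic energy above the reactant at its lowest located minimum at ωB97M-V/def2-TZVP//B3LYP-D3(BJ)/def2-SVP in the gas phase lies 8.5 kcal/mol under the calculated value.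

B: Can the count start anywhere else?

A: The minimum at the reactant end of the path is a starting point of its own. Counting from it, the saddle point stands at a barrier in electronic energy above the minimum at the reactant end of the path at ωB97M-V/def2-TZVP//B3LYP-D3(BJ)/def2-SVP in the gas phase that comes to 15.6 kcal/mol.

B: And if we keep the geometries and change the method?

A: On the geometries optimised at B3LYP-D3(BJ)/def2-SVP, the saddle point's and those of the minima on both sides, the barrier in electronic energy above the reactant at its lowest located minimum in the gas phase comes to 25.9 kcal/mol at B3LYP-D3(BJ)/def2-SVP, 27.1 kcal/mol at B3LYP-D3(BJ)/def2-TZVP, 22.9 kcal/mol at M06-2X/6-311+G(d,p), 22.7 kcal/mol at PBE0-D3(BJ)/def2-SVP and 22.5 kcal/mol at ωB97M-V/def2-TZVP.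

B: How does each compare with the method that made the geometries?

A: In electronic energy in the gas phase, the change from B3LYP-D3(BJ)/def2-SVP to B3LYP-D3(BJ)/def2-TZVP//B3LYP-D3(BJ)/def2-SVP raises the barrier, counted from the reactant at its lowest located minimum, by 1.2 kcal/mol. Next, in electronic energy in the gas phase, the change from B3LYP-D3(BJ)/def2-SVP to M06-2X/6-311+G(d,p)//B3LYP-D3(BJ)/def2-SVP lowers the barrier, counted from the reactant at its lowest located minimum, by 3.0 kcal/mol. Finally, in electronic energy in the gas phase, the change from B3LYP-D3(BJ)/def2-SVP to PBE0-D3(BJ)/def2-SVP//B3LYP-D3(BJ)/def2-SVP lowers the barrier, counted from the reactant at its lowest located minimum, by 3.2 kcal/mol.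

B: Where does the step lead?

A: The path ends with a -9.4 kcal/mol reaction energy in electronic energy between the minima at the two ends of the path at ωB97M-V/def2-TZVP//B3LYP-D3(BJ)/def2-SVP in the gas phase. The calculation also shows a -10.9 kcal/mol reaction energy in electronic energy between the minima at the two ends of the path at B3LYP-D3(BJ)/def2-SVP in the gas phase. The two sides, taken apart, show a -8.3 kcal/mol reaction energy in electronic energy between the separate, relaxed molecules of the two sides at ωB97M-V/def2-TZVP//B3LYP-D3(BJ)/def2-SVP in the gas phase. The blind forecast of -18.0 kcal/mol for the reaction energy in electronic energy between the separate, relaxed molecules of the two sides at ωB97M-V/def2-TZVP//B3LYP-D3(BJ)/def2-SVP in the gas phase lies 9.7 kcal/mol under the calculated value.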